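`CC(=O)O[C:3](CCC/[CH:1]=[CH:4]/[CH:6]=[CH2:5])=[CH2:2]`

Look at C3 first, as you have it in the drawing. It carries the oxygen of an ester group, it is doubly bonded to C2, a methylene end, and a chain of three methylene groups links it to C1. C1 in turn starts a run of four carbons, C1, C4, C6 and C5, with double bonds at C4-C1 and C5-C6, and C5 is a second methylene end. Here is the step as drawn: `CC(=O)O[C:3](CCC/[CH:1]=[CH:4]/[CH:6]=[CH2:5])=[CH2:2]>>CC(=O)O[C@@:3]12CCC[C@@H:1]1[CH:4]=[CH:6][CH2:5][CH2:2]2`. The step drawn here, read from left to right, is an intramolecular Diels-Alder reaction.

Which bonds must change? C5-C2 forms and C1-C3 forms. C4-C1 drops to a single bond, C5-C6 drops to a single bond, C2-C3 drops to a single bond, and C6-C4 rises to a double bond. In the drawn product a five-membered ring shares an edge with a six-membered ring.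

What would you guess from this alone? The forecaster reasoned that the oxygen on C3 would make C2 the nucleophilic end of its double bond. It reasoned that C5 would be the natural partner for C2, and it judged C1-C3 to be the harder bond to make. So C5-C2 was expected to change before C1-C3. Both bonds were still expected to form in one concerted passage, in one stage, with no intermediate. The forecaster thought the double bond on C3 weakly activated and the other partner unactivated, so the barrier should be that of an ordinary unactivated cycloaddition. It expected both forming bonds to be long at the transition state. It reasoned that the uneven pace of the two bonds would push the transition state toward the middle, and it concluded that the transition state would be central.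

Now to the calculation. For its energies, barriers are counted from the minimum at the reactant end of the path; unless something else is named they are given in electronic energy, in the gas phase, at B3LYP-D3(BJ)/def2-SVP. For its bonds, the bond orders are of Wiberg's kind, in the IAO basis.

Where does the transition state lie? The transition state lies at 44% of the stretch of the path in which the bonds change. Look at C5-C2 and C1-C3 at that point: at 44% of the stretch of the path in which the bonds change the electronic energy at B3LYP-D3(BJ)/def2-SVP in the gas phase is 19.7 kcal/mol above the minimum at the reactant end of the path, with C5-C2 at 2.15 Å (bond order 0.42), C1-C3 at 2.35 Å (0.29). The blind forecast that the transition state would be central does not hold: judged by how far the bond changes have come, the transition state is early.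

How high is the climb, then? The calculation arrives at a 19.7 kcal/mol barrier in electronic energy above the minimum at the reactant end of the path at B3LYP-D3(BJ)/def2-SVP in the gas phase. Beside it stands a 24.4 kcal/mol barrier in electronic energy above the minimum at the reactant end of the path at ωB97M-V/def2-TZVP//B3LYP-D3(BJ)/def2-SVP in the gas phase. The blind forecast of 25.0 kcal/mol for the barrier in electronic energy above the minimum at the reactant end of the path at B3LYP-D3(BJ)/def2-SVP in the gas phase came out 5.3 kcal/mol too high.

Do C5-C2 and C1-C3 change together, or one after the other? The blind forecast that C5-C2 would change before C1-C3 along the path has the numbers leaning for it: they put C5-C2 ahead, though not by enough on every measure for a firm call.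

And how many stages does the path have? The forecast that the path would run in one stage holds: the path runs in one stage.

Now go on along the path and stay with C5-C2 and C1-C3: at 74% of the stretch of the path in which the bonds change the electronic energy at B3LYP-D3(BJ)/def2-SVP in the gas phase is 1.5 kcal/mol above the minimum at the reactant end of the path, with C5-C2 at 1.77 Å (bond order 0.88), C1-C3 at 2.06 Å (0.71).

Mind you, at 74% of that stretch the path is not yet at its end: the energy there lies 39.7 kcal/mol above the minimum at the product end of the path. The calculation has a -38.2 kcal/mol reaction energy in electronic energy between the minima at the two ends of the path at B3LYP-D3(BJ)/def2-SVP in the gas phase.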